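`CC(C)/[CH:7]=[S+:8]/[O-:3].CN(C)C(=O)[CH:4]=[CH2:2]>>CC(C)[C@@H:7]1[S:8][O:3][CH2:2][C@H:4]1C(=O)N(C)C`

`CC(C)/[CH:7]=[S+:8]/[O-:3].Fc1ccccc1[CH:4]=[CH2:2]>>CC(C)[C@H:7]1[S:8][O:3][CH2:2][C@@H:4]1c1ccccc1F`

Each of the two reactions drawn here, read from left to right, is a 1,3-dipolar cycloaddition of a sulfine (a thiocarbonyl oxide) to an alkene.

Single change between the two drawings: the group on C4. In the dimethylcarbamoyl member, C4 carries a carbonyl carbon, and that carbon bears the oxygen and a nitrogen with two methyl groups. In the 2-fluorophenyl member, C4 carries a benzene ring through one ring carbon, with fluorine on the neighbouring ring carbon. The alkene of the dimethylcarbamoyl member is an acrylamide; that of the 2-fluorophenyl member is a styrene.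

The sulfine is the same molecule in both members. C7 has an isopropyl group and a hydrogen and is double-bonded to S8. S8 has the formal positive charge and is bonded to O3, which has the formal negative charge. In each alkene, C2 is a methylene end, double-bonded to C4, and C4 has one hydrogen plus the changed group.

Two bonds form in both members: C7-C4 and O3-C2. Nothing is drawn as breaking outright. C7-S8 drops to a single bond, and C4-C2 drops to a single bond.

Position of the changed group: on C4, a reacting atom that gains a bond in C7-C4.

Products: each is a saturated five-membered ring running C7, S8, O3, C2, C4, with sulfur and oxygen as neighbours and no formal charges. The isopropyl group stays on C7, the changed group stays on C4, and C2 is now a methylene bonded to O3.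

Electronic energy and the gas phase hold for every barrier here; no lower barrier is named where the two lie within 1.0 kcal/mol; either member's barrier starts from the separated molecules; one set of geometries, from B3LYP-D3(BJ)/def2-SVP, serves both levels. Each member's transition state is the exo one; the endo paths are not compared here.

At B3LYP-D3(BJ)/def2-SVP one finds a barrier of 5.6 kcal/mol for the dimethylcarbamoyl member and of 6.8 kcal/mol for the 2-fluorophenyl member: the two lie 1.2 kcal/mol apart, and the dimethylcarbamoyl member has the lower barrier.

At B3LYP-D3(BJ)/def2-TZVP the barrier is 15.5 kcal/mol for the dimethylcarbamoyl member and 16.2 kcal/mol for the 2-fluorophenyl member; with 0.7 kcal/mol between the two, the barriers are too close to call.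

The barriers move by +9.9 kcal/mol for the dimethylcarbamoyl member and by +9.4 kcal/mol for the 2-fluorophenyl member between B3LYP-D3(BJ)/def2-SVP and B3LYP-D3(BJ)/def2-TZVP; the gap, the 2-fluorophenyl member's barrier less the dimethylcarbamoyl member's, goes from +1.2 kcal/mol to +0.7 kcal/mol: a move of 0.5 kcal/mol.

With 436 pairs of 356 reactions of this class counted, the same change of level moves a barrier by 9.1 kcal/mol in the median and a pair's gap by 0.9 kcal/mol, sizes without sign; eight of ten gaps move by 1.5 kcal/mol or less; the order that is called at B3LYP-D3(BJ)/def2-SVP, in 297 pairs, stands at B3LYP-D3(BJ)/def2-TZVP in 243, is turned round in none and is too close to call in 54; the count holds this pair too.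

Turning to a further pair of the class, the gap at B3LYP-D3(BJ)/def2-SVP stands for the gap at B3LYP-D3(BJ)/def2-TZVP, give or take 1.5 kcal/mol in eight cases of ten; a barrier by itself moves by 9.1 kcal/mol in the median, at least twice as far as a gap (0.9 kcal/mol); the 1.5 kcal/mol comes from the spread of the gaps' moves and holds nothing of the error of either level.

With 0.5 kcal/mol, the move of this pair's gap lies within the 1.5 kcal/mol that eight of ten keep; the order of the two is called at B3LYP-D3(BJ)/def2-SVP and too close to call at B3LYP-D3(BJ)/def2-TZVP.

How often such an estimate holds was counted on some computed cases of the class; for further cases it may hold less often.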